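The reaction as drawn, `Fc1ccc([C:9]2=[CH:6][C@H:2]3O[C@@H:8]2[CH:4]=[CH:3]3)cc1>>Fc1ccc(-[c:9]2[cH:6][cH:2]o[cH:8]2)cc1.[CH:3]#[CH:4]`, carries a para-fluorophenyl group on C9, next to the bridgehead carbon C8, and one hydrogen on each of C2, C3, C4, C6 and C8. The step drawn here, read from left to right, is a retro-Diels-Alder loss of an alkyne from a 7-oxanorbornadiene to a furan. The reactant `Fc1ccc([C:9]2=[CH:6][C@@H:2]3[CH:3]=[CH:4][C@H:8]2O3)cc1` is a bicycle with C2 and C8 as its bridgeheads. Three bridges link them: the oxygen atom, the C6-C9 double bond and the C4-C3 double bond. The oxygen atom closes a five-membered ring with either carbon bridge, and the two carbon bridges close a six-membered ring. The product side holds two molecules. `Fc1ccc(-[c:9]2[cH:6][cH:2]o[cH:8]2)cc1` is a furan, with C2 and C8 on the oxygen atom and the fluorophenyl group on C9. `[CH:3]#[CH:4]` is ethyne, built from C3, C4 and their hydrogens. On the product side, no bond joins a pair of atoms that were unbonded in the reactant. C2-C3 and C8-C4 break, and these two breaks sever the C3 and C4 bridge from the bicycle. C4-C3 rises to a triple bond. In the furan ring, C2-C6 and C9-C8 each rise to a double bond, and C6-C9 drops to a single bond. One set of geometries, optimised at B3LYP-D3(BJ)/def2-SVP, serves both levels; a reaction energy is the difference between the separate, relaxed molecules of the two sides; all energies are electronic energies in the gas phase. For this step the calculation gives a reaction energy of 12.7 kcal/mol at M06-2X/def2-TZVP and of 16.4 kcal/mol at ωB97M-V/def2-TZVP: a shift of +3.7 kcal/mol. Within the class, over 242 counted steps, the shift has a median of +4.5 kcal/mol, eight of ten from +3.7 kcal/mol to +5.5 kcal/mol; among those counted, this step lies at the lower end of that span. With a further step of this class in hand, add 4.5 kcal/mol to its reaction energy at M06-2X/def2-TZVP to estimate the one at ωB97M-V/def2-TZVP, give or take 1.0 kcal/mol, that span's farthest reach from its median; that margin is on the change of level alone. Worked on this step, 12.7 kcal/mol plus 4.5 kcal/mol makes 17.2 kcal/mol; the calculation at ωB97M-V/def2-TZVP has 16.4 kcal/mol, 0.8 kcal/mol away, inside the margin.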